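`o1[cH:9][cH:6][cH:1][cH:7]1.COC(=O)[C:5](F)=[CH2:3]`

The ring of six reacting atoms in which the bonds change, C9, C6, C1, C7, C5 and C3, is assembled from the two reactants of the step `o1[cH:9][cH:6][cH:1][cH:7]1.COC(=O)[C:5](F)=[CH2:3]>>COC(=O)[C@@:5]1(F)[C@H:7]2O[C@H:9]([CH:6]=[CH:1]2)[CH2:3]1`. The step drawn here, read from left to right, is a Diels-Alder reaction. One reactant, `[cH:1]1[cH:6][cH:9]o[cH:7]1`, is furan: a five-membered ring of one oxygen and four carbons, in which C7 and C9 are the two carbons bonded to oxygen, each carrying one hydrogen. The other, `[CH2:3]=[C:5](F)C(=O)OC`, is methyl alpha-fluoroacrylate. Its carbon-carbon double bond joins C3, a methylene end, to C5, which carries the fluorine and the methoxycarbonyl group. The product side holds one molecule, `COC(=O)[C@:5]1(F)[CH2:3][C@H:9]2[CH:6]=[CH:1][C@@H:7]1O2`, a bicyclic ether in which the oxygen bridges C7 and C9. Two bonds form: C9-C3 joins the methylene end to one oxygen-bearing carbon of the furan, and C7-C5 joins the other oxygen-bearing carbon to the fluorine-bearing C5. C3-C5 drops to a single bond, as do C9-C6 and C1-C7, while C6-C1 rises to a double bond, the one carbon-carbon double bond of the product. C5, C7 and C9 are stereocentres in the product as drawn, and C5 is a carbon with no hydrogen. The transition state is exo, with methoxycarbonyl as the reference group, and s-cis at the carbonyl group on C5. The class is one in which two molecules become one; a reaction energy here is the product side's energy less the reactant side's, taken between the separate, relaxed molecules of the two sides; energies, geometries and harmonic frequencies alike come from B3LYP-D3(BJ)/def2-SVP, gas phase. A correction of +3.5 kcal/mol leads from this step's reaction energy of -8.7 kcal/mol in electronic energy to -5.2 kcal/mol with zero-point energy. The correction is a change in zero-point energy, the energy that every vibration keeps even at absolute zero: where two molecules join, part of their translation and rotation turns into new vibrations, which add to the product side's zero-point energy. Leaving the class aside and counting all 22,029 computed steps in which two molecules become one, none larger than 28 non-hydrogen atoms, the median correction is +4.5 kcal/mol, four in five from +3.4 kcal/mol to +5.6 kcal/mol; so a step of no known class is estimated by its electronic reaction energy plus 4.5 kcal/mol, with 1.1 kcal/mol as the margin. That count is mostly of cycloadditions, though, and a whole class of any kind can lie outside its margin. Narrowed to this class (4,083 counted steps) the median correction is +5.1 kcal/mol and four in five fall between +3.6 kcal/mol and +5.6 kcal/mol; this step lies under that range. With the class known, add 5.1 kcal/mol to a further step's electronic reaction energy to get the one with zero-point energy, with a margin of 1.5 kcal/mol (how far that range reaches from its median); the margins told here describe the correction's spread, not the reaction energy's accuracy. Here the rule by the count of molecules yields -4.2 kcal/mol and the calculation -5.2 kcal/mol: a gap of 1.0 kcal/mol, inside that rule's margin of 1.1 kcal/mol. With the class's median instead, -8.7 kcal/mol plus 5.1 kcal/mol makes -3.6 kcal/mol, 1.6 kcal/mol away from the computed -5.2 kcal/mol, outside the class's margin of 1.5 kcal/mol; on this step the rule by the count of molecules is the closer of the two.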